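`O=Cc1ccc([C:8]#[N+:2][S-:4])cc1.CO[CH:3]=[CH2:9]>>CO[C@H:3]1[C:8](c2ccc(C=O)cc2)=[N:2][S:4][CH2:9]1`

`O=Cc1ccc([C:8]#[N+:2][S-:4])cc1.C[CH:3]=[CH2:9]>>C[C@@H:3]1[C:8](c2ccc(C=O)cc2)=[N:2][S:4][CH2:9]1`

Each of the two reactions drawn here, read from left to right, is a 1,3-dipolar cycloaddition of a nitrile sulfide to an alkene.

What stays the same in the methoxy member and the methyl member is the nitrile sulfide, a chain of C8, N2 and S4 in which C8 is triple-bonded to N2, N2 carries a formal positive charge and S4 a formal negative charge. C8 bears a benzene ring, and the position para to C8 on that ring holds an aldehyde group, drawn unchanged on both sides of each reaction. The alkene also has a common frame: a terminal methylene carbon, C9, double-bonded to C3, which carries one hydrogen and the group that differs. In the methoxy member that group is a methoxy group, attached through its oxygen, and the alkene is methyl vinyl ether; in the methyl member it is a methyl group, attached through its carbon, and the alkene is propene. The group sits directly on C3, an atom that gains a bond, while C9 carries no substituent. In both reactions two bonds form, C8-C3 and S4-C9, and no bond is drawn as breaking. C3-C9 drops to a single bond, and C8-N2 is drawn as a double bond in the product. Each product is free of formal charges and holds a five-membered ring of one sulfur, one nitrogen and three carbon atoms, with the methoxy or methyl group on a ring carbon.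

Which barrier is the lower is said only for gaps over 1.0 kcal/mol; the energies at both levels rest on the geometries optimised at B3LYP-D3(BJ)/def2-SVP; the zero of both barriers is the separated molecules; electronic energy and the gas phase hold for every barrier here.

At B3LYP/def2-SVP the calculation gives 16.6 kcal/mol for the methoxy member and 14.6 kcal/mol for the methyl member, a gap of 2.0 kcal/mol with the methyl member as the lower.

The methoxy member comes to a barrier of 7.6 kcal/mol at B3LYP-D3(BJ)/def2-SVP, the methyl member to one of 5.9 kcal/mol; the methyl member's is the lower by 1.7 kcal/mol.

Between B3LYP/def2-SVP and B3LYP-D3(BJ)/def2-SVP the two barriers move by -9.0 kcal/mol (the methoxy member) and -8.7 kcal/mol (the methyl member); taken as the methyl member's barrier less the methoxy member's, the gap is -2.0 kcal/mol at B3LYP/def2-SVP and -1.7 kcal/mol at B3LYP-D3(BJ)/def2-SVP, a move of 0.3 kcal/mol.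

With 522 pairs of 364 reactions of this class counted, a single barrier moves by a median of 9.3 kcal/mol, the gap of a pair by a median of 0.6 kcal/mol, signs left aside; eight of ten gaps keep within 1.8 kcal/mol; where the gap is called at B3LYP/def2-SVP, in 317 pairs, the order holds at B3LYP-D3(BJ)/def2-SVP in 227, turns in 8 and is too close to call in 82; this pair is among those counted.

As for a further pair of this class, the gap at B3LYP/def2-SVP stands for the gap at B3LYP-D3(BJ)/def2-SVP, give or take 1.8 kcal/mol in eight cases of ten; against a gap's 0.6 kcal/mol, a barrier's own median move is 9.3 kcal/mol: twice as much or more; none of these numbers says how accurate either level is.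

For this pair the gap's move is 0.3 kcal/mol: within the 1.8 kcal/mol of eight in ten; and the order stands: the lower barrier is the methyl member's at B3LYP/def2-SVP and at B3LYP-D3(BJ)/def2-SVP.

How often such an estimate holds was counted on some computed cases of the class; for further cases it may hold less often.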